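`FC(F)(F)c1cccc(-c2cccc[n:2]2)c1.[CH2:1]1[O:5][O:4]1`

Take the atoms N2, O5, O4 and C1 in `FC(F)(F)c1cccc(-c2cccc[n:2]2)c1.[CH2:1]1[O:5][O:4]1>>FC(F)(F)c1cccc(-c2cccc[n+:2]2[O-:5])c1.[CH2:1]=[O:4]`: which bonds between them have to be made, and which broken? The step drawn here, read from left to right, is an oxidation of a pyridine at nitrogen to its N-oxide by a dioxirane.

N2-O5 forms. O5-O4 breaks, and O5-C1 breaks. What are you looking at on the left? One molecule is `FC(F)(F)c1cccc(-c2cccc[n:2]2)c1`, a six-membered pyridine ring with N2 as its one ring nitrogen. N2 carries no hydrogen and no substituent, and its two neighbours are ring carbons. One of those carbons bears a benzene ring, joined through a single bond between the two rings, and that benzene ring has a trifluoromethyl group meta to the link. The other molecule is `[CH2:1]1[O:5][O:4]1`, a three-membered ring of C1, O4 and O5. C1 is a methylene carbon with two hydrogens, and the two oxygens are bonded to each other as well as to C1. Neither molecule carries a formal charge as drawn.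

And on the right? O5 passes to N2 and ends up bonded to that atom alone. This gives `[O-:5][n+:2]1ccccc1-c1cccc(C(F)(F)F)c1`, the N-oxide, with a formal positive charge on N2 and a formal negative charge on O5. N2 now has three neighbours: its two ring carbons and O5. What remains of the three-membered ring? You are left with C1 and O4 in an open molecule, formaldehyde, `[CH2:1]=[O:4]`. O4-C1 rises to a double bond.

Reaction energies are differences between the separate, relaxed molecules of the two sides; the two levels differ in how the energy is computed, not in the structures: the geometries are those of B3LYP-D3(BJ)/def2-SVP; electronic energies in the gas phase are used throughout. At B3LYP-D3(BJ)/def2-SVP this step's reaction energy is -32.0 kcal/mol; at ωB97M-V/def2-TZVP it is -25.3 kcal/mol: the reaction energy shifts by +6.7 kcal/mol. Over 36 counted steps of this class, the median shift is +6.8 kcal/mol, with eight of ten between +6.2 kcal/mol and +7.7 kcal/mol; this step is not among those counted; it lies inside that span. With a further step of this class in hand, add 6.8 kcal/mol to the value at B3LYP-D3(BJ)/def2-SVP, and the result estimates that step's reaction energy at ωB97M-V/def2-TZVP, with a margin of 0.9 kcal/mol, as far as that span reaches from the median; it is the shift's spread that the margin measures: how near either level comes to the true value is another matter. This step by the rule: -32.0 kcal/mol plus 6.8 kcal/mol comes to -25.2 kcal/mol, against -25.3 kcal/mol at ωB97M-V/def2-TZVP; the two values lie 0.1 kcal/mol apart, inside the margin; the rule aside, 6.7 kcal/mol separates the value at B3LYP-D3(BJ)/def2-SVP from the value at ωB97M-V/def2-TZVP.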